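`O=[C:3]=[CH:9]Br.FC(F)(F)[CH:2]=[O:4]>>O=[C:3]1[C@@H:9](Br)[C@H:2](C(F)(F)F)[O:4]1`

`O=[C:3]=[CH:9]Br.C[CH:2]=[O:4]>>C[C@@H:2]1[C@@H:9](Br)[C:3](=O)[O:4]1`

The two reactions shown share their class: either one, taken from left to right as drawn, is a [2+2] cycloaddition of a ketene with a carbonyl compound to a beta-lactone.

The trifluoromethyl member and the methyl member have the same ketene on the left-hand side: C3 is doubly bonded to the ketene oxygen and to C9, and C9 bears a bromine and a hydrogen. Beside the ketene stands a carbonyl compound, whose carbon C2 is doubly bonded to O4 and carries a hydrogen. The right-hand side of each reaction is a single molecule, a beta-lactone with a four-membered ring. That ring runs from C3 through C9 and C2 to O4 and back to C3. Two bonds form in both reactions: C9-C2 joins the bromine-bearing ketene carbon to the carbonyl carbon, and C3-O4 joins the other ketene carbon to the carbonyl oxygen. C9-C3 drops to a single bond, and C2-O4 drops to a single bond. The one group that is changed stands on C2: a trifluoromethyl group in the trifluoromethyl member, a methyl group in the methyl member. On the left-hand side this group sits directly on the carbonyl carbon C2, an atom whose bonds change. On the right-hand side it sits on that same atom, a ring carbon bonded to C9 and O4.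

A reaction energy is, for both members, the difference between the separate, relaxed molecules of the two sides, left-hand side subtracted from right-hand side; structures are not part of the comparison: reactants and products are those optimised at B3LYP-D3(BJ)/def2-SVP for both levels; neither the kind of energy nor the medium changes: each number is an electronic reaction energy in the gas phase; a difference of 1.0 kcal/mol or less is too close to call; above that, the lower reaction energy is the more negative or less positive one. For the reaction energy at B3LYP-D3(BJ)/def2-SVP the calculation returns -40.7 kcal/mol for the trifluoromethyl member and -36.0 kcal/mol for the methyl member; the difference comes to 4.7 kcal/mol, and the lower value belongs to the trifluoromethyl member. The reaction energies at B3LYP-D3(BJ)/def2-TZVP are -34.4 kcal/mol (the trifluoromethyl member) and -30.7 kcal/mol (the methyl member): the trifluoromethyl member is lower in reaction energy by 3.7 kcal/mol. The methyl member's reaction energy less the trifluoromethyl member's equals the energy of an exchange on paper, in which the methyl member's reaction runs forwards and the trifluoromethyl member's backwards. As the level changes, the trifluoromethyl member's reaction energy shifts by +6.3 kcal/mol, the methyl member's by +5.3 kcal/mol; the difference reads +4.7 kcal/mol at B3LYP-D3(BJ)/def2-SVP and +3.7 kcal/mol at B3LYP-D3(BJ)/def2-TZVP and so changes by 1.0 kcal/mol. The count for this class covers 461 pairs built from 357 reactions: one reaction energy shifts by 6.2 kcal/mol and a pair's difference by 0.4 kcal/mol (median sizes); in eight pairs out of ten the difference changes by 1.1 kcal/mol at most; 393 pairs can be ranked at B3LYP-D3(BJ)/def2-SVP, and at B3LYP-D3(BJ)/def2-TZVP the ranking is unchanged in 382, reversed in none and lost, as too close, in 11; this pair is part of that count. For a pair of the class that was not counted, take the difference as it stands at B3LYP-D3(BJ)/def2-SVP and use that value at B3LYP-D3(BJ)/def2-TZVP: eight pairs out of ten stay within 1.1 kcal/mol; the lower member stays the lower in 382 of 393 pairs that can be ranked; the 0.4 kcal/mol of a difference compares with 6.2 kcal/mol for a reaction energy on its own: at least double; the accuracy of either level is not what these counts test. Held against that rule, this pair's difference changes by 1.0 kcal/mol, within the rule's 1.1 kcal/mol; the ranking is the same both times: the trifluoromethyl member lies lower at B3LYP-D3(BJ)/def2-SVP and at B3LYP-D3(BJ)/def2-TZVP.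

How often such an estimate holds was counted on some computed cases of the class; for further cases it may hold less often.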